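Notes on this one, for later. What the forecaster could see: the drawn structures and which bonds change. What it could not see: any computed number.

The step as drawn: `Cc1ccccc1C[N:8]1CCCN(c2cn[nH]c(=O)c2Br)CC1.C=C[CH2:9][Br:6]>>C=C[CH2:9][N@@+:8]1(Cc2ccccc2C)CCCN(c2cn[nH]c(=O)c2Br)CC1.[Br-:6]`.

The change drawn is a substitution of halide by a tertiary amine.

Reading the structures: the substrate is the left-hand partner, built on a seven-membered ring with two nitrogens. N8 is one of them and carries a benzyl group with a methyl group on its ring. The other ring nitrogen is bonded to a six-membered ring holding two adjacent nitrogens, a carbonyl group and a bromine. The allyl bromide is the second partner, with Br6 on C9 and a vinyl group next to C9. N8-C9 forms and C9-Br6 breaks. Both partners are neutral as drawn; on the right N8 bears a positive charge and the bromide is an anion.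

The forecaster reasoned that two neutral partners must separate charge here, with only the attraction inside the developing ion pair to help. It expected a late transition state, with much of the carbon-bromine cleavage achieved. The forecaster thought that a good leaving group and the vinyl group beside C9 should lower the barrier. It reasoned that the benzyl group and the seven-membered ring on N8 should raise the barrier somewhat. The forecaster argued that those same groups should keep N8-C9 a little longer at the saddle point than a small amine would. It expected C9-Br6 to be stretched beyond its normal length at the saddle point. It expected N8-C9 to stay noticeably longer there than in the product. The forecaster concluded with one figure for the barrier and one length for each of the two bonds.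

The neural network potential OrbMol v2 supplied the energies and geometries.

Counting starts at the two partners' complex, with gas-phase electronic energy, where nothing else is named.

How high is the step? The computation shows a barrier of 30.9 kcal/mol. The blind forecast of 19.0 kcal/mol for the barrier lay 11.9 kcal/mol too low. The path was followed from one starting conformer.

Next, the two partners at the transition state. Wiberg bond orders and charges stem from GFN2-xTB. Looking at each partner as a whole, the substrate has given up charge at the transition state, and the allyl bromide has taken up charge at the transition state.

Now the two bonds. Take the leaving side, where the optimised structures have a C9-Br6 distance of 1.96 Å at the start of the path and C9-Br6 measuring 2.57 Å at the transition state. The guess of 2.50 Å for C9-Br6 lay 0.07 Å too short. Beside that stands a C9-Br6 bond order of 0.44.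

On the nitrogen side, the saddle point carries an N8-C9 bond order of 0.35. The computed lengths are N8-C9 measuring 1.52 Å at the product end of the path and N8-C9 measuring 2.00 Å in the transition state. The guess of 2.12 Å for N8-C9 lay 0.12 Å too long. The potential stands in for ωB97M-V/def2-TZVPD.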